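An acetyl group on nitrogen, and a hydroxyl group and a methyl group on a carbon-carbon double bond: these are the groups at the reacting atoms of `C[C:4](=O)[NH:3]/[C:7](O)=[CH:8]\C>>[H]/[N:3]=[C:7](\O)[CH:8](C)[C:4](C)=O`. C4 is the carbonyl carbon of the acetyl group and is bonded to N3. N3 bears one hydrogen and stands between C4 and C7. C7 bears the hydroxyl group, and C8 bears the methyl group and one hydrogen.

What kind of change links the two structures? In this step, as in every member of its class, a carbon-carbon bond forms, a carbon-nitrogen bond breaks, a carbon-nitrogen single bond becomes a double bond and a carbon-carbon double bond becomes a single bond; the members are steps that start from one molecule, all from two public data sets and recomputed here. The sorting looks at the changing bonds and at which of them share an atom, at nothing beyond in the molecule; the members hold up to 10 non-hydrogen atoms.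

Where do these changes fall on the labelled atoms? C4-C8 forms, between the carbonyl carbon and the carbon that bears the methyl group. N3-C4 breaks, which parts the acetyl group from the nitrogen. N3-C7 rises to a double bond, and C7-C8 drops to a single bond.

Which atoms make up the ring at the saddle point? The reacting atoms form a ring of four atoms there, in the sequence N3, C4, C8, C7.

What is new in the product? In `[H]/[N:3]=[C:7](\O)[CH:8](C)[C:4](C)=O` the acetyl group stands on C8, which now bears that group, the methyl group, one hydrogen and C7. The new carbon-nitrogen double bond joins C7, with its hydroxyl group, to N3, whose one substituent is now its hydrogen.

The two barriers told here count from the minimum at the reactant end of the path; in this class one molecule passes through the saddle point; all at B3LYP-D3(BJ)/def2-SVP, geometries and harmonic frequencies too, as an ideal gas at 298.15 K and 1 atm. A free energy of activation holds more than the electronic barrier: the changes in zero-point energy and thermal enthalpy, and the entropy change times minus the temperature. This step's barrier: 64.1 kcal/mol in electronic energy, 63.7 kcal/mol in free energy; the correction is -0.4 kcal/mol. Among 194 steps of this class the correction runs from -3.4 kcal/mol to -0.6 kcal/mol in four cases of five, with -1.7 kcal/mol as its median; the step told here lies over that range. A margin of 1.7 kcal/mol around the electronic barrier less 1.7 kcal/mol took in at least four in five of these steps: keep it for a further step. On this step the rule predicts 62.4 kcal/mol, the calculation finds 63.7 kcal/mol, 1.3 kcal/mol away, inside the margin; the margin is the greater distance from the median to an end of the range, so a step past the end nearer the median may still fall inside it.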